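As drawn, `CC[C:9]#[N+:2][N-:3]C` carries an ethyl group on C9 and a methyl group on N3, with N2 between them bearing the formal positive charge and N3 the formal negative one. The alkyne `C[C:4]#[CH:6]` has a methyl group on C4 and a hydrogen on C6. Each end of the one partner can meet either end of the other, and two orientations are open. In the substituted carbon at nitrogen path, `CC[C:9]#[N+:2][N-:3]C.C[C:4]#[CH:6]>>CC[c:9]1[n:2][n:3](C)[c:4](C)[cH:6]1`, C9-C6 and N3-C4 form, and the methyl-bearing C4 ends up bonded to the methylated N3 in `CCc1cc(C)n(C)n1`. In the substituted carbon at carbon path, `CC[C:9]#[N+:2][N-:3]C.C[C:4]#[CH:6]>>CC[c:9]1[n:2][n:3](C)[cH:6][c:4]1C`, C9-C4 and N3-C6 form, and the methyl-bearing C4 ends up bonded to the ethyl-bearing C9 in `CC[c:9]1[n:2][n:3](C)[cH:6][c:4]1C`. Both products are five-membered rings holding C9, N2, N3, C4 and C6, and they differ only in which alkyne carbon stands beside which end of the former three-atom chain.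

From the structures alone, the forecaster reasoned that C9 would be the more prominent end of the three-atom partner. It thought that the methyl group on C4 would push electron density along the triple bond and give C6 the larger frontier coefficient. The forecaster expected that the best overlap would therefore pair C9 with C6 and N3 with C4. It argued that joining the ethyl-bearing C9 to the methyl-bearing C4 would bring two substituted atoms together in one forming bond. The forecaster judged that the methyl group on N3 would add little when it met C4. It assumed that alkyl groups would polarise the alkyne only mildly, and it judged that the groups concerned were small. The forecaster expected that the substituted carbon at nitrogen path would have the lower barrier, and it reasoned that the gap would stay moderate.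

Barriers are counted from the separated molecules; unless something else is named they are given in electronic energy, in the gas phase, at ωB97M-V/def2-TZVP//B3LYP-D3(BJ)/def2-SVP. The blind forecast that the substituted carbon at nitrogen path would have the lower barrier holds: the barrier in electronic energy above the separated molecules at ωB97M-V/def2-TZVP//B3LYP-D3(BJ)/def2-SVP in the gas phase on the substituted carbon at nitrogen path, 8.3 kcal/mol, is lower than that on the substituted carbon at carbon path, 9.4 kcal/mol. On the size of the gap, the blind forecast of 2.0 kcal/mol for the gap by which the substituted carbon at nitrogen path would lie below the other, both barriers taken in electronic energy above the separated molecules at ωB97M-V/def2-TZVP//B3LYP-D3(BJ)/def2-SVP in the gas phase, came out 0.9 kcal/mol too large, which counts as a hit.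

By bond order is meant the Wiberg bond order in the IAO basis, by charge the IAO charge, at B3LYP-D3(BJ)/def2-SVP. Each transition state has its reacting atoms in a ring of five atoms. The transition state is early in both paths. Of the new bonds, C9-C6 has covered 17% of the way to its product bond order at the transition state of the substituted carbon at nitrogen path, while N3-C4 has covered 13% of the way to its product bond order. Turning to the other orientation, C9-C4 has covered 16% of the way to its product bond order at the transition state of the substituted carbon at carbon path, while N3-C6 has covered 16% of the way to its product bond order. C9-C4 and N3-C6 are about equally far along at the transition state of the substituted carbon at carbon path.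

Set side by side, the substituted carbon at nitrogen path is favoured over the substituted carbon at carbon path, of the paths computed. The barrier in electronic energy above the separated molecules at ωB97M-V/def2-TZVP//B3LYP-D3(BJ)/def2-SVP in the gas phase of the substituted carbon at nitrogen path lies 1.1 kcal/mol below that of the substituted carbon at carbon path.

What sets the two transition states apart in charge? At the carbon end of the three-atom partner, the charge on C9 at the transition state of the substituted carbon at carbon path, 0.01 e, and that at the transition state of the substituted carbon at nitrogen path, 0.02 e, are about the same. At its nitrogen end, the charge on N3 at the transition state of the substituted carbon at nitrogen path, -0.25 e, is more negative than that at the transition state of the substituted carbon at carbon path, -0.22 e. At the alkyne carbons the calculation locates C6 with a charge of -0.27 e at the transition state of the substituted carbon at nitrogen path and C4 with a charge of -0.01 e. The second orientation has C6 with a charge of -0.23 e at the transition state of the substituted carbon at carbon path and C4 with a charge of -0.05 e.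

Now the products. The reaction energy in electronic energy between the separate, relaxed molecules of the two sides at ωB97M-V/def2-TZVP//B3LYP-D3(BJ)/def2-SVP in the gas phase on the substituted carbon at carbon path, -110.6 kcal/mol, is higher than that on the substituted carbon at nitrogen path, -112.3 kcal/mol. For a second pair of barriers, the barrier in electronic energy above the separated molecules at B3LYP-D3(BJ)/def2-SVP in the gas phase on the substituted carbon at nitrogen path, 4.9 kcal/mol, is lower than that on the substituted carbon at carbon path, 6.2 kcal/mol.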